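`CC(=O)[C:3]#[N+:8][O-:1].N#C[C:4]1=[CH:6]CCC1=O`

Student: Does this cycloaddition have a single barrier, or does the figure differ with its surroundings?

Tutor: Begin with the ring of five reacting atoms at the transition state, C3, N8, O1, C4 and C6, and with the reaction that holds them: `CC(=O)[C:3]#[N+:8][O-:1].N#C[C:4]1=[CH:6]CCC1=O>>CC(=O)[C:3]1=[N:8][O:1][C@:4]2(C#N)C(=O)CC[C@H:6]12`. Take the two partners one at a time. In `CC(=O)[C:3]#[N+:8][O-:1]` a methyl group stands on a ketone carbon, and that carbon stands on C3, which is triply bonded to N8. N8 bears a formal plus charge, and O1, attached to it, bears a formal minus charge. This unit is a nitrile oxide, and its two ends are C3 and O1.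

In `N#C[C:4]1=[CH:6]CCC1=O` a carbocycle of five atoms holds a double bond between C4 and C6. C4 carries the cyano group and is joined to the ketone carbon of the ring. C6 carries one hydrogen and is joined to a ring methylene.

Now read across the arrow. Which end of the nitrile oxide goes to which alkene carbon? The product `CC(=O)[C:3]1=[N:8][O:1][C@:4]2(C#N)C(=O)CC[C@H:6]12` answers that: C3 is bonded to C6, and O1 is bonded to C4. So C3-C6 and O1-C4 are the two new bonds. N8 and O1 carry no formal charge in the product, and N8 is now doubly bonded to C3. The acetyl group stays on C3, the cyano group stays on C4, and the ring ketone is untouched. C4 ends up with four neighbours: O1, the cyano carbon, the ketone carbon and C6. C6 keeps its hydrogen and gains C3. The new ring and the carbocycle share the bond between C4 and C6, and the drawing fixes the configuration at both of these carbons. How high is the pass on the way to that product?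

Energies are electronic, at B3LYP-D3(BJ)/def2-SVP; the barrier is counted from the complex of the two partners; each number in a solvent rests on single points at the gas-phase geometries and is set against the gas phase; 0.5 kcal/mol or less counts as about the same. The calculation gives this step a barrier of 15.6 kcal/mol in the gas phase. In the conductor-like model acetonitrile lowers the barrier by 3.6 kcal/mol and toluene lowers it by 1.8 kcal/mol. In SMD acetonitrile lowers the barrier by 3.3 kcal/mol and toluene lowers it by 0.9 kcal/mol. Between the conductor-like model and SMD the barrier differs most for toluene: by 0.9 kcal/mol, SMD's being the higher. The charges are IAO charges. The labelled atoms are, as drawn, C3, N8 and O1 of the nitrile oxide and C4 and C6 of the carbocycle: C3-C6 and O1-C4 form, C3-N8 drops to a double bond, C6-C4 drops to a single bond, and N8-O1 is drawn single on both sides. The labelled atoms bear 0.19 e less charge, whatever its sign, at the transition state than at the reactant end of the path. Of every 100 steps computed alike whose labelled atoms bear over 0.10 e less charge, signs aside, at the transition state, acetonitrile in the conductor-like model lowers the barrier in 31, leaves it about the same in 36 and raises it in 33: this step is one of the 31 with the lower barrier; in SMD acetonitrile lowers this step's barrier.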